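As drawn, the reactant `c1cc(/[CH:7]=[CH:2]\[CH2:4][O:8][CH:1]=[CH2:6])co1` is an allyl vinyl ether. A furan ring, attached through its position next but one to the ring oxygen, sits on C7, one end of the cis double bond C2-C7. The other end, C2, carries the methylene C4, which is bonded to the ether oxygen O8. On the far side of O8 stands the vinyl group made of C1 and the terminal methylene C6. In the product `c1cc([C@H:7]([CH2:6][CH:1]=[O:8])[CH:2]=[CH2:4])co1` the bond C6-C7 forms and the bond O8-C4 breaks. C1-O8 rises to a double bond, which gives an aldehyde, and C4-C2 rises to a double bond, which gives a terminal vinyl group. C6-C1 drops to a single bond, and C2-C7 drops to a single bond, so that C7 ends as a stereocentre bearing the furan ring. At the saddle point treated here the reacting atoms form a ring of six atoms in the boat shape.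

From the structures the forecaster expected energy to be released, since a carbonyl group and a carbon-carbon single bond would replace an ether linkage and a pi bond. It reasoned that the lost conjugation between the alkene and the furan ring should trim that release somewhat. For the barrier the forecaster reasoned from the unsubstituted parent ether in its chair geometry. The furan ring on C7 was expected to stabilise developing radical or cationic character at that terminus and thereby to ease the climb a little. The forecaster thought that the boat should suffer eclipsing and flagpole contacts, so that it would lie somewhat above a chair.

Before any value is quoted the convention has to be fixed: energies are given in electronic energy at ωB97M-V/def2-TZVP//B3LYP-D3(BJ)/def2-SVP in the gas phase, unless something else is named, and a barrier is counted from the reactant at its lowest located minimum. For the balance between the two sides, the blind forecast of -15.0 kcal/mol for the reaction energy in electronic energy between the separate, relaxed molecules of the two sides at ωB97M-V/def2-TZVP//B3LYP-D3(BJ)/def2-SVP in the gas phase came out 0.9 kcal/mol too low, which counts as a hit. The height of the saddle point comes out as a 40.4 kcal/mol barrier in electronic energy above the reactant at its lowest located minimum at ωB97M-V/def2-TZVP//B3LYP-D3(BJ)/def2-SVP in the gas phase. The blind forecast of 29.0 kcal/mol for the barrier in electronic energy above the reactant at its lowest located minimum at ωB97M-V/def2-TZVP//B3LYP-D3(BJ)/def2-SVP in the gas phase came out 11.4 kcal/mol too low.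

The same saddle point can also be referred to another starting point. Following the path back to its reactant end, the calculation finds a 39.9 kcal/mol barrier in electronic energy above the minimum at the reactant end of the path at ωB97M-V/def2-TZVP//B3LYP-D3(BJ)/def2-SVP in the gas phase.

Next comes the choice of level on unchanged geometries: on the geometries optimised at B3LYP-D3(BJ)/def2-SVP, the saddle point's and those of the minima on both sides, the barrier in electronic energy above the reactant at its lowest located minimum in the gas phase comes to 33.7 kcal/mol at B3LYP-D3(BJ)/def2-SVP, 32.4 kcal/mol at B3LYP-D3(BJ)/6-31G(d), 41.7 kcal/mol at ωB97X-D/def2-SVP, 39.8 kcal/mol at ωB97X-D/def2-TZVP and 40.4 kcal/mol at ωB97M-V/def2-TZVP. Expressed as shifts, set against B3LYP-D3(BJ)/def2-SVP, B3LYP-D3(BJ)/6-31G(d)//B3LYP-D3(BJ)/def2-SVP lowers the barrier, counted from the reactant at its lowest located minimum, by 1.3 kcal/mol, both in electronic energy in the gas phase. In the other direction, set against B3LYP-D3(BJ)/def2-SVP, ωB97X-D/def2-SVP//B3LYP-D3(BJ)/def2-SVP raises the barrier, counted from the reactant at its lowest located minimum, by 8.0 kcal/mol, both in electronic energy in the gas phase. With the triple-zeta basis, set against B3LYP-D3(BJ)/def2-SVP, ωB97X-D/def2-TZVP//B3LYP-D3(BJ)/def2-SVP raises the barrier, counted from the reactant at its lowest located minimum, by 6.2 kcal/mol, both in electronic energy in the gas phase.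

The medium is the remaining variable. For acetonitrile, going from the gas phase to a conductor-like polarizable continuum model of acetonitrile at B3LYP-D3(BJ)/def2-SVP, in electronic energy, lowers the barrier, counted from the reactant at its lowest located minimum, by 1.8 kcal/mol, and going from the gas phase to the SMD (solvation model based on density) continuum model of acetonitrile at B3LYP-D3(BJ)/def2-SVP, in electronic energy, lowers the barrier, counted from the reactant at its lowest located minimum, by 1.3 kcal/mol. For toluene, going from the gas phase to a conductor-like polarizable continuum model of toluene at B3LYP-D3(BJ)/def2-SVP, in electronic energy, moves the barrier, counted from the reactant at its lowest located minimum, by 1.0 kcal/mol, which counts as about the same, and going from the gas phase to the SMD (solvation model based on density) continuum model of toluene at B3LYP-D3(BJ)/def2-SVP, in electronic energy, moves the barrier, counted from the reactant at its lowest located minimum, by 0.6 kcal/mol, which counts as about the same.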